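Two bonds have to be made in `C/[CH:5]=[CH:3]/[CH:6]=[CH2:1].Clc1ccccc1[CH:9]=[O:4]>>C[C@H:5]1[CH:3]=[CH:6][CH2:1][O:4][C@@H:9]1c1ccccc1Cl`: C5-C9 and C1-O4. As drawn, from left to right, this step is a hetero-Diels-Alder reaction of a diene with a heterodienophile. I read the rest off the drawing. C9-O4 drops to a single bond. C5-C3 drops to a single bond. C6-C1 drops to a single bond as well. C3-C6 rises to a double bond. The product carries a six-membered ring, running through C5, C3, C6, C1, O4 and C9. C5 keeps its methyl group, and C9 keeps the benzene ring with its chlorine.

Now the path. I take the one saddle point of this step. At it the reacting atoms form a ring of six atoms, and its shape is exo. That saddle point and the minima on both sides were optimised at B3LYP-D3(BJ)/def2-SVP, in gas phase. Every other level here is a single point on those geometries. Three questions stand open. How high is the barrier at the geometries' own level? What becomes of it when I swap the basis set and keep the functional? What becomes of it when I swap the functional and keep the basis set?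

I start with the geometries' own level. What follows is electronic energy at B3LYP-D3(BJ)/def2-SVP in the gas phase, with each barrier counted from the separated molecules, wherever nothing else is named. For this step the calculation finds a barrier that comes to 20.8 kcal/mol above the separated molecules, in electronic energy at B3LYP-D3(BJ)/def2-SVP in the gas phase. The whole step comes out with a reaction energy of -22.0 kcal/mol between the separate, relaxed molecules of the two sides, in electronic energy at B3LYP-D3(BJ)/def2-SVP in the gas phase.

Next I hold the functional and take the other basis set, which gives B3LYP-D3(BJ)/6-31G(d). This single point yields a barrier that comes to 20.6 kcal/mol above the separated molecules, in electronic energy at B3LYP-D3(BJ)/6-31G(d)//B3LYP-D3(BJ)/def2-SVP in the gas phase. For the whole step I get a reaction energy of -21.6 kcal/mol between the separate, relaxed molecules of the two sides, in electronic energy at B3LYP-D3(BJ)/6-31G(d)//B3LYP-D3(BJ)/def2-SVP in the gas phase. From B3LYP-D3(BJ)/def2-SVP to B3LYP-D3(BJ)/6-31G(d)//B3LYP-D3(BJ)/def2-SVP the barrier, counted from the separated molecules, moves by 0.2 kcal/mol: the two values count as about the same; both barriers are in electronic energy in the gas phase.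

Now I turn to the other functional, ωB97X-D/def2-SVP, on those same geometries. Its single point returns a barrier that comes to 25.1 kcal/mol above the separated molecules, in electronic energy at ωB97X-D/def2-SVP//B3LYP-D3(BJ)/def2-SVP in the gas phase. The whole step now carries a reaction energy of -28.1 kcal/mol between the separate, relaxed molecules of the two sides, in electronic energy at ωB97X-D/def2-SVP//B3LYP-D3(BJ)/def2-SVP in the gas phase. From B3LYP-D3(BJ)/def2-SVP to ωB97X-D/def2-SVP//B3LYP-D3(BJ)/def2-SVP the barrier, counted from the separated molecules, rises by 4.3 kcal/mol; both barriers are in electronic energy in the gas phase.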